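`C[C@:6]1(c2ccoc2)[CH2:4][C:7](=O)[O:2]1`

Two bonds have to break in this step, C4-C7 and C6-O2, and they share no atom; no bond forms between atoms that are unconnected in the reactant. In the same step, C4-C6 rises to a double bond and O2-C7 rises to a double bond. The whole change, with the reacting atoms labelled, is `C[C@:6]1(c2ccoc2)[CH2:4][C:7](=O)[O:2]1>>C[C:6](c1ccoc1)=[CH2:4].O=[C:7]=[O:2]`.

The reactant, `C[C@]1(c2ccoc2)CC(=O)O1`, is a four-membered cyclic ester, with three carbons and one oxygen in its ring. Its labelled form is `C[C@:6]1(c2ccoc2)[CH2:4][C:7](=O)[O:2]1`. Read around the ring, C6 is bonded to C4, C4 to C7, C7 to O2, and O2 back to C6. C7 is the carbonyl carbon: besides its ring bonds to C4 and O2, it carries a doubly bonded oxygen outside the ring. C4 is a methylene group and bears two hydrogens. C6 has no hydrogen. Besides its ring bonds to C4 and O2, it bears a methyl group and a furan ring. The furan is joined to C6 through a ring carbon one atom removed from the furan oxygen, and none of the furan's bonds changes as drawn.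

Two molecules leave the step. One is the alkene `[CH2:4]=[C:6](C)c1ccoc1`, in which C4 is the methylene end and C6 is the substituted end, still bearing the methyl group and the furan ring. The stereocentre drawn at C6 is gone in this product. The other is carbon dioxide, `O=[C:7]=[O:2]`, in which C7 holds O2 and the oxygen that was the carbonyl oxygen of the ester.

This reaction's class has a card, which rests on 30 reactions of our own computing; each is, as drawn, a loss of carbon dioxide from a beta-lactone ([2+2] cycloreversion to an alkene), and has a path that joins its two ends; all of them start from a 4,4-disubstituted beta-lactone, and vary in the group on the ring carbon of the beta-lactone that bears the ring oxygen and a methyl group. Energies are electronic energies at ωB97M-V/def2-TZVP//B3LYP-D3(BJ)/def2-SVP in the gas phase; a barrier counts from the minimum at the reactant end of the path. Eight of ten barriers of the card lie between 36.6 kcal/mol and 41.0 kcal/mol; the median is 38.9 kcal/mol. How far such an estimate carries, the members show: left out in turn and given the median of the others, they are missed by 1.5 kcal/mol on the mean; for 70% of them the estimate lies within two kcal/mol. Left out in its turn, this reaction is given 38.9 kcal/mol. Computed for this reaction itself, the barrier is 34.9 kcal/mol. This barrier lies under the lower end of the span in which eight of ten of the card's barriers lie. The estimate missed by 4.0 kcal/mol, too high; that is larger than the card's mean error of 1.5 kcal/mol. At the saddle point, C4-C7 measures 1.69 Å to 1.76 Å in eight of ten of the card's reactions, 1.73 Å by the card's estimate and 1.69 Å in the calculation; C6-O2 measures 2.18 Å to 2.29 Å in eight of ten of the card's reactions, 2.23 Å by the card's estimate and 2.29 Å in the calculation. The saddle point is central, judged by how far the bond changes have come.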